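`FC(F)(F)c1ccc([N+:5](=[CH2:6])[CH-:7]/[CH:9]=[CH:2]\[CH3:10])cc1`

Which bonds have to be made and broken in this step, and how far is its barrier corrected?

The bond to be made is H10-C6 and the bond to be broken is H10-C10, in the reaction as drawn: `FC(F)(F)c1ccc([N+:5](=[CH2:6])[CH-:7]/[CH:9]=[CH:2]\[CH3:10])cc1>>FC(F)(F)c1ccc([N:5]([CH3:6])/[CH:7]=[CH:9]\[CH:2]=[CH2:10])cc1`. The step drawn here, read from left to right, is a [1,6] shift of hydrogen from a methyl group, cis to the dipole on the far carbon of the vinyl group, to the methylene end of a vinyl azomethine ylide, giving an N-methyl-1-aminodiene.

Take the reactant atom by atom. N5 bears a formal positive charge and has three neighbours: the methylene carbon C6 through a double bond, C7 through a single bond, and a benzene ring with a trifluoromethyl group para to N5. C7 bears a formal negative charge and one hydrogen. It is joined by a single bond to C9, and C9 is joined by a cis double bond to C2. C10 is the methyl carbon on C2, and H10 is one of its three hydrogens. The chain C10, C2, C9, C7, N5, C6 has six atoms, and these are the six of the shift.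

With the former H10 on C6, that carbon is a methyl group on N5, and N5-C6 drops to a single bond. C10 has lost H10 and is a terminal methylene carbon, and C10-C2 rises to a double bond. C2-C9 drops to a single bond, and C9-C7 rises to a double bond. N5 and C7 bear no formal charge in the product. Its diene is the chain C7, C9, C2, C10, with N5 on C7, cis to C2 across the C7-C9 double bond.

In this class one molecule passes through the saddle point; level, geometries and harmonic frequencies: B3LYP-D3(BJ)/def2-SVP, gas phase; both barriers count from the reactant at its lowest located minimum. Vibrations keep half a quantum each even at absolute zero: the zero-point energy; its change on the way to the saddle point goes into the barrier. This step shows 3.3 kcal/mol as electronic barrier and 2.3 kcal/mol with zero-point energy, hence a correction of -1.0 kcal/mol. The corrections of 127 counted steps of the class have a median of -1.6 kcal/mol; four fifths lie from -2.1 kcal/mol to -1.2 kcal/mol; the step told here lies over that range. On a further step of the class take 1.6 kcal/mol off the electronic barrier and keep a margin of 0.5 kcal/mol: that held in at least four of five counted steps. For this step the median correction gives 1.7 kcal/mol, the computed barrier 2.3 kcal/mol: a gap of 0.6 kcal/mol, outside the margin.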